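Picture what the forecaster had on the desk: two drawn molecules, the product, and the list of bonds that change. It had the name of the method and of the medium, and a question. It had no energy, no length and no geometry of any kind. You are in the same position, so let us look at the drawings together.

To name the players, partner A is `[H]/N=[C:8](/C)[OH:7]`, which bears O7 and C8, and partner B is `C/[CH:4]=[CH:5]\N`, which bears C4 and C5. What has to happen? In the product `[H]/N=[C:8](/C)[CH:4](C)[CH:5](N)[OH:7]` the hydroxyl oxygen O7 sits on C5, and C8 is joined to C4. So C8-C4 forms, O7-C5 forms, and C8-O7 breaks. The reacting atoms C8, O7, C5 and C4 make a ring of four atoms at the saddle point.

How did the forecaster think about the height of the climb? It reasoned that a four-centre exchange between neutral molecules would normally be very costly. The forecaster argued that the amino nitrogen would push electron density toward C4, and that C8 would be the carbon ready to receive it. It expected positive character to build at C5 as the carbon-carbon contact tightened, and it expected the oxygen to loosen from C8 and swing across. The forecaster concluded that this help from charge separation should bring the barrier below that of a bare four-centre shift. It thought that the barrier would still be high, since it judged the carbon-oxygen bond of partner A to be strong and the four-membered arrangement to be unavoidable.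

And the geometry? The forecaster expected the new carbon-carbon bond to be partly formed at the saddle point. It reasoned that the breaking carbon-oxygen bond should be stretched but still intact, since the oxygen would have to bridge both carbons. The forecaster assumed an overall energy change near neutral, and it inferred that the transition state should lie about midway along the path.

Now to the optimised saddle point, bond by bond. Where does the new carbon-carbon bond stand? The optimised structure has C8-C4 at 1.67 Å at the transition state, against C8-C4 at 1.53 Å at the product end of the path. The blind forecast of 2.05 Å for C8-C4 at the transition state is 0.38 Å longer than the calculated value.

What about the bond that has to go? In the calculation you find C8-O7 at 1.68 Å, and for reference C8-O7 at 1.35 Å at the reactant end of the path. For this second distance, the blind forecast of 1.90 Å for C8-O7 at the transition state is 0.22 Å longer than the calculated value. The remaining contact of the ring appears as O7-C5 at 2.06 Å.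

Lengths alone do not tell you how far each bond has come, and for that you need one convention: charges are IAO charges and bond orders are Wiberg bond orders in the IAO basis. Counted that way, C8-C4 stands at 77% of its change in bond order at the transition state, while C8-O7 stands at 49% of its change in bond order. For the oxygen's new contact, O7-C5 stands at 29% of its change in bond order. Over the whole set, the three forming and breaking bonds have made 52% of their change in bond order on average. On the place of the saddle point along the path, the blind forecast that the transition state would be central holds: this is a central transition state.

You may also ask how electrons move between the two molecules. Here partner B has given up 0.46 e of charge at the transition state.

That leaves the energies, and they need their frame too: the level is B3LYP-D3(BJ)/def2-SVP in the gas phase and the energies are given in electronic energy, unless something else is named; a barrier is counted from the complex of the two partners. Between the two ends of the path, the computation yields a reaction energy in electronic energy between the minima at the two ends of the path at B3LYP-D3(BJ)/def2-SVP in the gas phase that comes to 0.3 kcal/mol. How high is the climb? The calculation gives a barrier in electronic energy above the complex of the two partners at B3LYP-D3(BJ)/def2-SVP in the gas phase that comes to 61.1 kcal/mol. The blind forecast of 40.0 kcal/mol for the barrier in electronic energy above the complex of the two partners at B3LYP-D3(BJ)/def2-SVP in the gas phase lies 21.1 kcal/mol under the calculated value. For steps of this kind the more reliable ωB97M-V/def2-TZVP puts the reaction energy about 3 kcal/mol lower than B3LYP-D3(BJ)/def2-SVP does, which would make it about -3 kcal/mol for this step. In electronic energy the step is therefore downhill, not uphill.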